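`CO[c:7]1o[cH:9][cH:6][cH:4]1.C/[CH:2]=[CH:1]/C#N`

A methoxy group sits on C7 of the five-membered furan ring of `CO[c:7]1o[cH:9][cH:6][cH:4]1`, directly beside the ring oxygen, and C9, the carbon on the other side of that oxygen, carries a hydrogen. In `C/[CH:2]=[CH:1]/C#N` the double bond C2-C1 is trans; C1 bears a cyano group and C2 a methyl group, and each of these two carbons also carries a hydrogen. The whole step reads `CO[c:7]1o[cH:9][cH:6][cH:4]1.C/[CH:2]=[CH:1]/C#N>>CO[C@:7]12O[C@H:9]([CH:6]=[CH:4]1)[C@@H:1](C#N)[C@@H:2]2C`. As drawn, from left to right, this step is a Diels-Alder reaction. One side holds a methoxy-substituted furan and an unsaturated nitrile with a methyl group at its other end; the other side holds a single molecule, the bicyclic ether `CO[C@@:7]12[CH:4]=[CH:6][C@@H:9](O1)[C@@H:1](C#N)[C@@H:2]2C`. Two new carbon-carbon bonds stand on the product side: C7-C2 forms, joining the methoxy-bearing carbon to the methyl-bearing one, and C9-C1 forms, joining the ring carbon with the hydrogen to the cyano-bearing one. No connection between two atoms is gone entirely. C7-C4, C6-C9 and C2-C1 each drop to a single bond, and C4-C6 rises to a double bond. The atoms C7, C2, C1, C9, C6 and C4 make up a new six-membered ring, which the oxygen bridges between C7 and C9. C7 carries two oxygens, that of the methoxy group and the bridging one, beside C4 and C2. The geometries come from B3LYP-D3(BJ)/def2-SVP and stay the same at both levels; electronic energies in the gas phase are used throughout; a reaction energy is the difference between the separate, relaxed molecules of the two sides. This step's reaction energy is -1.0 kcal/mol at B3LYP/def2-SVP and -10.1 kcal/mol at B3LYP-D3(BJ)/def2-SVP; the shift is -9.1 kcal/mol. Among the 4,069 steps counted for this class, the shift has its median at -9.3 kcal/mol; -11.3 kcal/mol to -7.7 kcal/mol holds eight of ten; this step is among those counted and lies inside that span. For a further step of this class, its reaction energy at B3LYP/def2-SVP less 9.3 kcal/mol stands for the one at B3LYP-D3(BJ)/def2-SVP, give or take 2.0 kcal/mol, as far as that span reaches from the median; that margin is on the change of level alone. On this step: -1.0 kcal/mol less 9.3 kcal/mol gives -10.3 kcal/mol, where B3LYP-D3(BJ)/def2-SVP gives -10.1 kcal/mol; the difference, 0.2 kcal/mol, is inside the margin.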